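The question asks which bonds change in the step `[CH2:7]=[S+:5][O-:2].CO[CH:3]=[CH2:1]>>CO[C@H:3]1[CH2:7][S:5][O:2][CH2:1]1` and how high its barrier stands. Two bonds form, C7-C3 and O2-C1, and no bond breaks outright: C7-S5 drops to a single bond, and C3-C1 drops to a single bond. The three-atom partner `[CH2:7]=[S+:5][O-:2]` is a chain in which the methylene carbon C7 is doubly bonded to S5, and S5 is singly bonded to O2. As drawn, S5 carries the positive formal charge and O2 the negative one. The two ends of the chain, C7 and O2, are the atoms that take up new bonds, while S5 in the middle takes up none. The two-atom partner `CO[CH:3]=[CH2:1]` is methyl vinyl ether: C3 and C1 are joined by the double bond, C3 carries the methoxy group, and C1 is the terminal methylene. Each of these two carbons takes up one new bond. The labels give the orientation: C7 joins the methoxy-bearing C3, and O2 joins the terminal C1. A chain of three atoms adding across two atoms closes a ring, and reading round `CO[C@H:3]1[CH2:7][S:5][O:2][CH2:1]1` one passes C3, C7, S5, O2 and C1 and comes back to C3. In this product the formal charges are gone: S5 is a neutral sulfur with single bonds to C7 and O2, and O2 is a neutral oxygen between S5 and C1. The methoxy group stays on C3, which is now a stereocentre, drawn in one configuration. The transition state is exo, and its reacting atoms form a ring of five atoms. The height of the barrier is the remaining part of the question.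

Each number in a solvent rests on single points at the gas-phase geometries, in electronic energy at B3LYP-D3(BJ)/def2-SVP, and is set against the gas phase; the barrier is counted from the complex of the two partners; up to 0.5 kcal/mol counts as about the same. The calculation finds a barrier of 23.9 kcal/mol in the gas phase for this step. For acetonitrile, the conductor-like model leaves the barrier unchanged to the tenth of a kcal/mol; SMD lowers it by 1.3 kcal/mol: the first counts as about the same as in the gas phase. For toluene, the conductor-like model leaves the barrier unchanged to the tenth of a kcal/mol; SMD lowers it by 1.3 kcal/mol: the first counts as about the same as in the gas phase. In the conductor-like model the barrier comes out about the same in acetonitrile and in toluene: 0.0 kcal/mol apart. By charge is meant the IAO charge. The labelled atoms are C7, S5 and O2 of the three-atom chain and C3 and C1 of the double bond: C7-C3 and O2-C1 form, C7-S5 and C3-C1 drop to single bonds, and S5-O2 is drawn single on both sides. The labelled atoms bear 0.65 e less charge, whatever its sign, at the transition state than at the reactant end of the path. Take 100 steps computed alike whose labelled atoms bear over 0.10 e less charge, signs aside, at the transition state: acetonitrile in the conductor-like model lowers the barrier in 31 of them, leaves it about the same in 36 and raises it in 33; this step is among the 36 with about the same barrier; in SMD acetonitrile lowers this step's barrier. Oxidised sulfur needs a larger basis than def2-SVP. On the same geometries the more reliable ωB97M-V/def2-TZVP gives this step a gas-phase barrier of 32.2 kcal/mol.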